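How far along its path does the saddle point of this step lie, and does the step go with the others of its class?

Let us begin at the reactant end of the path, where every bond still stands as it is drawn on the left of this reaction: `BrC=[C:4]=[O:7].CC(C)[C:3](C)=[C:8]=O>>CC(C)[C@@:3]1(C)/[C:4](=C/Br)[O:7][C:8]1=O`.

The step drawn here, read from left to right, is a [2+2] cycloaddition of two ketenes to a 4-alkylidene beta-lactone (the diketene type).

Take the left side one molecule at a time. One partner, `[O:7]=[C:4]=CBr`, is bromoketene. Its central carbon, C4, carries two double bonds: one to O7 and one to an unlabelled carbon that bears a bromine atom and a hydrogen atom. The other partner, `C[C:3](=[C:8]=O)C(C)C`, is also a ketene. Its central carbon, C8, is doubly bonded to C3 on one side and to an unlabelled oxygen atom on the other. C3, the outer carbon of that ketene, bears a methyl group and an isopropyl group and has no hydrogen.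

Now read across the arrow and see what has to change. Two bonds form, and each joins one ketene to the other. C3-C4 is a new carbon-carbon bond, from the substituted end of the second ketene to the central carbon of bromoketene. C8-O7 is a new carbon-oxygen bond, from the central carbon of the second ketene to the oxygen of bromoketene. Two further bonds stay in place with a change of order: C3-C8 drops to a single bond, and C4-O7 drops to a single bond. No bond breaks outright.

Follow the atoms round in the product, `CC(C)[C@@:3]1(C)/[C:4](=C/Br)[O:7][C:8]1=O`. C3, C4, O7 and C8 close a four-membered ring, with O7 standing between C4 and C8. C8 keeps its double bond to the unlabelled oxygen, and this carbonyl group and O7 make up the lactone. C4 keeps its double bond to the carbon that bears the bromine, and that double bond now stands outside the ring. C3 is now bonded to four carbons: C4, C8, the methyl carbon and the isopropyl carbon. The reacting atoms therefore carry these groups: methyl and isopropyl on C3, and bromine one atom away from C4.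

Energies are electronic, at B3LYP-D3(BJ)/def2-SVP in the gas phase, counted from the complex of the two partners; how far a bond has come means the share made of its change in Wiberg bond order between the path's two ends. 16.7 kcal/mol up to the saddle point, -29.7 kcal/mol from end to end of the path. The saddle point has C3-C4 at 1.66 Å (bond order 0.71) and C8-O7 at 2.42 Å (bond order 0.13). 43%: so far, on the mean, the two forming bonds have come at the saddle point; over 251 steps of the class, computed alike, the median is 33%, and the middle eight tenths run from 26% to 44%: this step lies at the upper edge of that span, within a point of its end. Halved at the median of their reaction energies, -30.8 kcal/mol, these steps show a median of 28% at the saddle points of the more downhill half and of 39% in the other half: in this class the bonds have come less far at the saddle points of the more downhill steps; this step is of the less downhill half. Beside two other classes computed alike, from the most downhill on, each with its median reaction energy and the median of how far the bonds have come at its saddle points: 274 steps of the kind a retro-Diels-Alder loss of dinitrogen from a 3,6-dihydropyridazine to a diene: -31.5 kcal/mol, 38%; this step's own class, 251 steps: -30.8 kcal/mol, 33%; 508 steps of the kind a [1,5]-sigmatropic hydrogen shift: -3.4 kcal/mol, 49%. Of every 100 steps of this step's class 97 have the bond in C3-C4's place further along at the saddle point, 0 the one in C8-O7's place, and in 3 the two are level or no call can be made; in this step C3-C4 is the further along. Eight of ten or more of the steps of this step's class keep within 11 points of its median; allow for as much on a next step of the class; less far the more downhill that next step is.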